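`CO[C:1](=O)[C@:2]1(C)[CH:7]=[CH:4][CH:8]=[C:6]1OC(C)=O`

The ring carbon C2 is saturated and carries a methyl group and the ester carbon C1. Its ring neighbour C6 carries an acetoxy group and stands in a double bond to C8. The reaction as drawn is `CO[C:1](=O)[C@:2]1(C)[CH:7]=[CH:4][CH:8]=[C:6]1OC(C)=O>>CO[C:1](=O)[C@:6]1(OC(C)=O)[C:2](C)=[CH:7][CH:4]=[CH:8]1`.

What changes between the two sides? As drawn, from left to right, this step is a [1,5]-sigmatropic shift of an acyl group around a cyclopentadiene ring. C1-C2 breaks and C1-C6 forms. In the ring, C2-C7 rises to a double bond and C8-C4 rises to a double bond. C6-C8 drops to a single bond and C4-C7 drops to a single bond. On the right, C6 is the saturated carbon and bears both the ester and the acetoxy group, while C2 bears its methyl group on a double bond.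

How hard should this shift be? The forecaster reasoned that the pi system of the ester carbonyl would interact with the ring fragment at the transition state. It expected that saddle point to take on charge-separated or radical-pair character and to be considerably stabilised.

Which side should lie lower? The forecaster expected the acetoxy oxygen to lose its conjugation with the diene once the migrating ester reached C6. It also expected a cost from two electron-withdrawing groups sharing one saturated carbon. A methyl group on the diene should bring back some stabilisation. The forecaster concluded that the product would lie slightly above the reactant.

How high is the barrier, then? The level is ωB97M-V/def2-TZVP//B3LYP-D3(BJ)/def2-SVP in the gas phase, the energies are given in electronic energy and a barrier is counted from the reactant at its lowest located minimum, unless something else is named. The shift has a barrier that comes to 32.0 kcal/mol above the reactant at its lowest located minimum, in electronic energy at ωB97M-V/def2-TZVP//B3LYP-D3(BJ)/def2-SVP in the gas phase. The blind forecast of 27.0 kcal/mol for the barrier in electronic energy above the reactant at its lowest located minimum at ωB97M-V/def2-TZVP//B3LYP-D3(BJ)/def2-SVP in the gas phase came out 5.0 kcal/mol too low.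

Does the count depend on its starting point? The minimum at the reactant end of the path offers a second zero, and from it the step has a barrier that comes to 32.0 kcal/mol above the minimum at the reactant end of the path, in electronic energy at ωB97M-V/def2-TZVP//B3LYP-D3(BJ)/def2-SVP in the gas phase.

What do other levels give for this saddle point? Level after level on the same structures (the saddle point and the minima on both sides, from B3LYP-D3(BJ)/def2-SVP), the barrier in electronic energy above the reactant at its lowest located minimum in the gas phase reads 29.8 kcal/mol at B3LYP-D3(BJ)/def2-SVP, 30.3 kcal/mol at M06-2X/def2-TZVP, 28.6 kcal/mol at PBE0-D3(BJ)/def2-TZVP, 32.2 kcal/mol at ωB97X-D/6-311+G(d,p) and 32.0 kcal/mol at ωB97M-V/def2-TZVP.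

How does each compare with the level of the geometry? For the first of three comparisons, in electronic energy in the gas phase, the change from B3LYP-D3(BJ)/def2-SVP to M06-2X/def2-TZVP//B3LYP-D3(BJ)/def2-SVP moves the barrier, counted from the reactant at its lowest located minimum, by 0.5 kcal/mol: the two values count as about the same. Next, in electronic energy in the gas phase, the change from B3LYP-D3(BJ)/def2-SVP to PBE0-D3(BJ)/def2-TZVP//B3LYP-D3(BJ)/def2-SVP lowers the barrier, counted from the reactant at its lowest located minimum, by 1.2 kcal/mol. Finally, in electronic energy in the gas phase, the change from B3LYP-D3(BJ)/def2-SVP to ωB97X-D/6-311+G(d,p)//B3LYP-D3(BJ)/def2-SVP raises the barrier, counted from the reactant at its lowest located minimum, by 2.4 kcal/mol.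

Where does the step lead? The step has a reaction energy that comes to 0.2 kcal/mol between the reactant and the product, each at its lowest located minimum, in electronic energy at ωB97M-V/def2-TZVP//B3LYP-D3(BJ)/def2-SVP in the gas phase. The path shows a reaction energy that comes to 0.2 kcal/mol between the minima at the two ends of the path, in electronic energy at ωB97M-V/def2-TZVP//B3LYP-D3(BJ)/def2-SVP in the gas phase. The same path has a reaction energy that comes to 0.7 kcal/mol between the minima at the two ends of the path, in electronic energy at B3LYP-D3(BJ)/def2-SVP in the gas phase. The blind forecast of 1.5 kcal/mol for the reaction energy in electronic energy between the reactant and the product, each at its lowest located minimum at ωB97M-V/def2-TZVP//B3LYP-D3(BJ)/def2-SVP in the gas phase came out 1.3 kcal/mol too high, which counts as a hit.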